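In `CC(C)(C)[S@:4](=O)[O:8][CH2:1][CH:9]=[CH2:5]>>CC(C)(C)[S@@:4](=O)([CH2:5][CH:9]=[CH2:1])=[O:8]`, C5-S4 has to be made and C1-O8 has to be broken. The step drawn here, read from left to right, is a [2,3] rearrangement of an allyl sulfinate to an allyl sulfone. Left side, for my notes: the allyl ester of tert-butylsulfinic acid. S4 carries the tert-butyl group, a terminal oxygen drawn double and O8 drawn single, and the drawing gives S4 a defined configuration. From O8 the chain runs to C1, a methylene carbon, then to C9, which bears one hydrogen, and ends at C5, a terminal methylene joined to C9 by the double bond. Right side: the sulfone, allyl tert-butyl sulfone. S4 now carries the tert-butyl group, two oxygens drawn double, O8 being one of them, and the allyl group attached through C5. In the plain product drawing S4 has no configuration, and its two oxygens are alike. Along the allyl chain, C5-C9 drops to a single bond and C9-C1 rises to a double bond. C5 is now the methylene on sulfur, and C1 is the terminal methylene of the alkene. At sulfur, O8-S4 rises to a double bond. By reaction energy is meant the difference between the reactant and the product, each at its lowest located minimum; the energies are electronic, in the gas phase; the geometries come from B3LYP-D3(BJ)/def2-SVP and stay the same at both levels. For this step the calculation gives a reaction energy of 3.7 kcal/mol at B3LYP-D3(BJ)/def2-SVP and of -10.5 kcal/mol at B3LYP-D3(BJ)/def2-TZVP: a shift of -14.2 kcal/mol; the reaction energy's sign turns between the two levels. Within the class, over 97 counted steps, the shift has a median of -14.5 kcal/mol, eight of ten from -15.4 kcal/mol to -13.2 kcal/mol; this step, one of those counted, lies inside that span. As to a further step of the class, its reaction energy at B3LYP-D3(BJ)/def2-SVP less 14.5 kcal/mol stands for the one at B3LYP-D3(BJ)/def2-TZVP, allowing 1.3 kcal/mol (how far that span reaches from its median); it is the shift's spread that the margin measures: how near either level comes to the true value is another matter. Applied to this step, the rule turns 3.7 kcal/mol into -10.8 kcal/mol (less 14.5 kcal/mol); at B3LYP-D3(BJ)/def2-TZVP the calculation gives -10.5 kcal/mol; the difference, 0.3 kcal/mol, is inside the margin.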